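Take the diazo ketone at the reactant end, every bond as drawn: `O=[C:9]([CH:7]=[N+:8]=[N-:6])[CH2:1]c1ccncc1`. As a synthetic chemist I read it atom by atom. The carbonyl carbon C9 holds three partners: its oxygen, the diazo carbon C7 and the methylene carbon C1. C1 in turn carries a pyridine ring, joined through the ring carbon opposite the ring nitrogen. C7 has one hydrogen and is tied to N8, and N8 is tied to the end nitrogen N6. As drawn, N8 carries the formal plus charge and N6 the formal minus charge.

The products are dinitrogen, `[N:6]#[N:8]`, and the ketene `O=[C:9]=[CH:7][CH2:1]c1ccncc1`. Set the two ends side by side and the atoms can be tallied. In the ketene C1 is bonded to C7, and C9 has only its oxygen and C7 left. So C1-C7 is the new bond, C1-C9 breaks and C7-N8 breaks. C9-C7 rises to a double bond, and N8-N6 rises to a triple bond. That is the skeleton change of a Wolff rearrangement: the carbon group moves from C9 to C7 and nitrogen is lost. In all, one bond forms, two break and two change their order.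

That tally says what changes and leaves open how. Where along the path does the transition state lie? How high is it? Do the bonds change together or one after the other, and does the loss of nitrogen come apart from the shift of the carbon group? I want those answers from the path itself, so I walk it from the reactant end to the product end.

For the bonds, bond orders are Wiberg bond orders in the IAO basis and charges are IAO charges. For the energies, barriers are counted from the minimum at the reactant end of the path; unless something else is named they are given in electronic energy, in the gas phase, at B3LYP-D3(BJ)/def2-SVP.

The walk begins at the low end of the stretch. The three bonds to watch are C1-C7, C1-C9 and C7-N8: the one forming and the two breaking. Look at the diazo carbon and its neighbours: 2% into the stretch of the path in which the bonds change, the electronic energy at B3LYP-D3(BJ)/def2-SVP in the gas phase stands at 17.1 kcal/mol above the minimum at the reactant end of the path; C1-C7 is 2.54 Å long (bond order 0.01), C1-C9 is 1.56 Å long (0.93), C7-N8 is 1.51 Å long (1.13).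

Next comes the crest of the path, the place any chemist planning with this compound asks about. The transition state comes at 38% of the stretch of the path in which the bonds change. Judged by how far the bond changes have come, the transition state is early. The climb to that crest comes out as a 43.6 kcal/mol barrier in electronic energy above the minimum at the reactant end of the path at B3LYP-D3(BJ)/def2-SVP in the gas phase. Set beside it stands a 34.0 kcal/mol barrier in electronic energy above the minimum at the reactant end of the path at ωB97M-V/def2-TZVP//B3LYP-D3(BJ)/def2-SVP in the gas phase.

Past the crest, look again at C7, the carbon that gives up N8 and takes on C1, and at C9, the carbon that gives up C1. 49% into the stretch of the path in which the bonds change, the electronic energy at B3LYP-D3(BJ)/def2-SVP in the gas phase stands at 42.2 kcal/mol above the minimum at the reactant end of the path; C1-C7 is 2.13 Å long (bond order 0.30), C1-C9 is 1.69 Å long (0.63), C7-N8 is 2.33 Å long (0.11).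

What remains is the question of sequence, asked over the whole stretch. Along the path the bonds change in one stage. The nitrogen end of the molecule is the one to compare with the two carbon bonds. For the new bond, along the path C1-C7 lags behind C7-N8. For the breaking bond at C9, along the path C7-N8 changes before C1-C9.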